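`C[C:7](C)([SiH3:4])[C:5]#[N:1]`

A: Start with what sits on the reacting atoms. C7 carries two methyl groups, the silyl group with Si4, and the cyano group, whose carbon is C5 and whose nitrogen is N1. Si4 holds three hydrogens and is bonded to C7 alone. N1 is bonded to C5 alone. The reaction as drawn is `C[C:7](C)([SiH3:4])[C:5]#[N:1]>>C[C:7](C)=[C:5]=[N:1][SiH3:4]`.

B: Which bonds does the drawing make change?

A: Si4-C7 breaks and Si4-N1 forms. C7-C5 is drawn single on the left and double on the right. C5-N1 is drawn triple on the left and double on the right. On the right, C7 keeps both methyl groups, C5 stands between two double bonds, and N1 bears the silyl group.

B: As drawn, from left to right, this step is a 1,3 shift of silicon from carbon to nitrogen in alpha-silyl nitriles.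

A: Three things are open for me: the place of the transition state, its height, and the state of the two bonds to silicon there. We can take them in turn along the path, from the reactant end onward.

B: Then give the conventions for the numbers.

A: Unless something else is named, barriers are counted from the minimum at the reactant end of the path and given in electronic energy, in the gas phase, at B3LYP-D3(BJ)/def2-SVP. Also, the bond orders are of Wiberg's kind, in the IAO basis.

B: Take Si4, which has to travel from C7 to N1. Where does it stand near the start of the stretch?

A: In the calculation, at 1% of the stretch of the path in which the bonds change, the electronic energy at B3LYP-D3(BJ)/def2-SVP in the gas phase is 14.7 kcal/mol above the minimum at the reactant end of the path, with Si4-N1 at 2.77 Å (bond order 0.05), Si4-C7 at 1.99 Å (0.77).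

B: Where does the transition state lie?

A: On the computed path, the transition state lies at 38% of the stretch of the path in which the bonds change.

B: How high does it stand?

A: The climb to it comes out as a barrier of 52.4 kcal/mol at B3LYP-D3(BJ)/def2-SVP in the gas phase, in electronic energy, above the minimum at the reactant end of the path. Beside it stands a barrier of 51.2 kcal/mol at ωB97M-V/def2-TZVP//B3LYP-D3(BJ)/def2-SVP in the gas phase, in electronic energy, above the minimum at the reactant end of the path.

B: How far have Si4-C7 and Si4-N1 changed at the transition state?

A: At the transition state the two forming and breaking bonds stand, on average, at 51% of their change in bond order; under 40% counts as early and over 60% as late, so it is central; the per cent of the stretch measures something else, the place on the way. Along the path the bonds change in one stage.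

B: Now the far side of the transition state. What lengths do Si4-N1 and Si4-C7 reach near the close of the stretch?

A: On the computed path, at 99% of the stretch of the path in which the bonds change, the electronic energy at B3LYP-D3(BJ)/def2-SVP in the gas phase is 15.1 kcal/mol above the minimum at the reactant end of the path, with Si4-N1 at 1.80 Å (bond order 0.78), Si4-C7 at 3.30 Å (0.04). The path goes on beyond the point at 99% of that stretch: the energy there is still 8.8 kcal/mol above the minimum at the product end of the path. Overall the step has a reaction energy of 6.3 kcal/mol at B3LYP-D3(BJ)/def2-SVP in the gas phase, in electronic energy, between the minima at the two ends of the path.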